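What can be read off the drawing, and what has to be found out? The drawing settles the groups. The reactant `CC[C@H]1[C@H:9]2[N:3]=[N:7][C@:2](C)([N:1]=[N:8]2)[C@@H]1[N+](=O)[O-]` is a bicyclic cage: two bridgehead carbons joined by three bridges of two atoms each. One bridgehead, C2, carries a methyl group, and its neighbour in the carbon bridge carries the nitro group. The other bridgehead, C9, carries a hydrogen, and its neighbour in that bridge carries the ethyl group. The other two bridges are pairs of nitrogens, N7 with N3 and N8 with N1, each pair joined by a double bond as drawn.

The reaction `CC[C@@H]1[C@@H]([N+](=O)[O-])[C@:2]2(C)[N:7]=[N:3][C@H:9]1[N:8]=[N:1]2>>CC[C@@H]1[C@@H]([N+](=O)[O-])[C:2](C)=[N:7][N:3]=[CH:9]1.[N:8]#[N:1]` names what has to change. C2-N1 breaks and N8-C9 breaks. The pair N8 and N1 leaves as dinitrogen, `[N:8]#[N:1]`, with N1-N8 as its triple bond. In the ring that stays behind, `CC[C@H]1[CH:9]=[N:3][N:7]=[C:2](C)[C@@H]1[N+](=O)[O-]`, C2-N7 rises to a double bond, C9-N3 rises to a double bond, and N3-N7 drops to a single bond.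

A drawing of the two ends says nothing about the path between them, and three things need a number. How high is the barrier? Where along the path does the transition state lie? And do C2-N1 and N8-C9 change together or one after the other?

Before any number can mean something, its terms have to be fixed. What follows is electronic energy at B3LYP-D3(BJ)/def2-SVP in the gas phase wherever nothing else is named, with each barrier counted from the minimum at the reactant end of the path. The bond orders are of Wiberg's kind, in the IAO basis and the charges are IAO charges.

The things to look at are the two carbon-nitrogen bonds that break: how long are they, and how much bond order is left in them, as the top of the climb comes near? In the calculation, at 25% of the stretch of the path in which the bonds change the electronic energy at B3LYP-D3(BJ)/def2-SVP in the gas phase is 8.5 kcal/mol above the minimum at the reactant end of the path, with C2-N1 at 1.79 Å (bond order 0.60), N8-C9 at 1.74 Å (0.65).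

Is that the top, and how high is the top? The step has a barrier of 8.8 kcal/mol in electronic energy above the minimum at the reactant end of the path at B3LYP-D3(BJ)/def2-SVP in the gas phase. Beside it stands a barrier of 11.9 kcal/mol in electronic energy above the minimum at the reactant end of the path at ωB97M-V/def2-TZVP//B3LYP-D3(BJ)/def2-SVP in the gas phase.

Where on the path is that saddle point? In the calculation, the transition state lies at 29% of the stretch of the path in which the bonds change. And what of the bonds themselves there? Judged by how far the bond changes have come, the transition state is central.

Now the matter of sequence, which one geometry alone leaves open. Do the two breaking bonds keep pace at the saddle point? At the transition state, C2-N1 and N8-C9 are about equally far along. The next thing to ask is where each of them reaches the midpoint of its change. The computed path has it that C2-N1 is half changed at 33% of the stretch of the path in which the bonds change, and N8-C9 is half changed at 36% of that stretch. Does the path divide into separate stages? Along the path the bonds change in one stage.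

Past the saddle point, the same two bonds are what there is to look at, with the energy beside them. Next on the path, at 51% of the stretch of the path in which the bonds change the electronic energy at B3LYP-D3(BJ)/def2-SVP in the gas phase is 1.3 kcal/mol above the minimum at the reactant end of the path, with C2-N1 at 2.06 Å (bond order 0.25), N8-C9 at 2.01 Å (0.28).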